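Look at the reaction as drawn, `[CH3:3][OH:6].COC[C:5](C)=[O:8]>>[CH2:3]=[O:6].COC[C@H:5](C)[OH:8]`: you have H3-C3 and O6-H6 to break, and H3-C5 and H6-O8 to make. As drawn, from left to right, this step is an uncatalysed transfer of two hydrogens from an alcohol to a carbonyl group. Which molecule gives up the hydrogens? The left-hand one, methanol, `[CH3:3][OH:6]`: C3 bears three hydrogens, H3 among them, and has no carbon neighbour, while O6 bears H6. The other partner is `COC[C:5](C)=[O:8]`, a ketone with C5 as its carbonyl carbon and O8 as its carbonyl oxygen. What does C5 carry besides O8? Two carbon groups: a methyl group on one side and, on the other, a methylene group that leads through an ether oxygen to a second methyl group. No bond inside those groups changes. Where do the two hydrogens go? H3 starts on C3 and ends on C5, and H6 starts on O6 and ends on O8, so one hydrogen passes from carbon to carbon and the other from oxygen to oxygen. No bond between heavy atoms is made or lost: C3 stays joined to O6, and C5 stays joined to O8. Beside the two bonds that form and the two that break, two bonds change order: C3-O6 rises to a double bond, and C5-O8 drops to a single bond. What stands on the right? Formaldehyde, `C=O`, and a secondary alcohol, `COC[C@H:5](C)[OH:8]`, in which C5 is a stereocentre, drawn in one configuration. Gas phase, electronic energies, barriers from the separated molecules; the geometries come from B3LYP-D3(BJ)/def2-SVP. 30.0 kcal/mol at M06-2X/def2-TZVP, 31.4 kcal/mol at ωB97M-V/def2-TZVP: this step's barrier moves by +1.4 kcal/mol between the two. In its class, 123 steps computed alike, the same change comes to +1.3 kcal/mol in the median and to between +1.0 kcal/mol and +1.6 kcal/mol in eight of ten: this step lies inside that span. What to allow for on a next step of this class computed alike: 0.3 kcal/mol around the barrier at M06-2X/def2-TZVP with the class's median added, as in eight of ten or more of these steps. On this step itself 30.0 kcal/mol with the median added gives 31.3 kcal/mol, 0.1 kcal/mol from the 31.4 kcal/mol at ωB97M-V/def2-TZVP: within that allowance; without the median added the miss is 1.4 kcal/mol; this step is itself among the 123 steps counted.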